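`COC(=O)[C:9](C(=O)OC)([CH3:6])[O:5][C:4](SC)=[S:8]`

One bond has to be made, H6-S8, and two have to be broken, H6-C6 and C9-O5, in the reaction `COC(=O)[C:9](C(=O)OC)([CH3:6])[O:5][C:4](SC)=[S:8]>>COC(=O)[C:9](C(=O)OC)=[CH2:6].CS[C:4](=[O:5])[SH:8]`. As drawn, from left to right, this step is a Chugaev elimination. The reactant `COC(=O)[C:9]([CH3:6])([O:5][C:4](=[S:8])SC)C(=O)OC` is built around C9, a quaternary carbon that bears two methyl ester groups, the methyl carbon C6 and the oxygen O5. H6 is one of the three hydrogens on C6. O5 links C9 to C4, the carbon of a dithiocarbonate unit, and C4 carries O5, a methylthio group and a double bond to the sulfur S8. Counted along the chain through C6, C9, O5 and C4, S8 stands five bonds from H6. H6, C6, C9, O5, C4 and S8 are the reacting atoms, and at the saddle point they form a ring of six atoms. The two ester groups and the methylthio group keep all their bonds as drawn. The break at C9-O5 separates the reactant into two molecules. In `[CH2:6]=[C:9](C(=O)OC)C(=O)OC`, C6-C9 rises to a double bond: C6 is now a methylene end, having given up H6, and C9 bears the two ester groups and this double bond. In `CS[C:4](=[O:5])[SH:8]`, O5-C4 rises to a double bond and C4-S8 drops to a single bond, so C4 carries a carbonyl oxygen, the methylthio group and S8, and S8 bears the former H6 as a thiol hydrogen. Gas phase, electronic energies, barriers from the reactant at its lowest located minimum; the geometries come from B3LYP-D3(BJ)/def2-SVP. 35.6 kcal/mol at B3LYP-D3(BJ)/def2-SVP, 43.9 kcal/mol at ωB97M-V/def2-TZVP: this step's barrier moves by +8.3 kcal/mol between the two. In its class, 41 steps computed alike, the same change comes to +6.2 kcal/mol in the median and to between +5.4 kcal/mol and +7.7 kcal/mol in eight of ten: this step lies over the upper end of that span. In eight of ten or more of these steps the class's median, added to the barrier at B3LYP-D3(BJ)/def2-SVP, gave the barrier at ωB97M-V/def2-TZVP to within 1.5 kcal/mol: on a next step of the class computed alike allow for that much. For this step the sum did not come within the allowance: 41.8 kcal/mol, 2.1 kcal/mol from its barrier at ωB97M-V/def2-TZVP.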